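I start from `O=[N+]([O-])c1ccc(C[C:1]#[CH:9])cc1.C[BH:5]C>>C[B:5](C)/[CH:9]=[CH:1]/Cc1ccc([N+](=O)[O-])cc1`, where C9-B5 and C1-H5 form and B5-H5 breaks. As drawn, from left to right, this step is a hydroboration of an alkyne by a free monomeric borane, boron and hydrogen adding to one side over four centres. Partner A is `[CH:9]#[C:1]Cc1ccc([N+](=O)[O-])cc1`, which bears C1 and C9, and partner B is `C[BH:5]C`, which bears B5 and H5.

Now the atoms. C9 is the terminal alkyne carbon and carries one hydrogen. C1 is the inner alkyne carbon and carries a methylene group. That group ties it to a benzene ring with a nitro group at the opposite ring position. B5 carries two methyl groups and H5. In the product, C9 and C1 are joined by a double bond, with B5 on C9 and the former H5 on C1. So H5 travels from boron to carbon.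

I have three questions. Which of the two new bonds has come further at the saddle point? How much of B5-H5 is gone there? Is there any stop along the path?

I go to the geometry. The optimised saddle point has lengths of 1.77 Å for C9-B5 and 1.86 Å for C1-H5 and 1.25 Å for B5-H5 at the transition state. Next I look at the finished bonds: C9-B5 at 1.56 Å at the product end of the path and C1-H5 at 1.10 Å. The bond that breaks begins as B5-H5 at 1.22 Å at the reactant end of the path.

Now I want the extent of each change. The bond orders are of Wiberg's kind, in the IAO basis, at B3LYP-D3(BJ)/def2-SVP. I read a C9-B5 bond order of 0.55 at the transition state, a C1-H5 bond order of 0.11 and a B5-H5 bond order of 0.77. Measured against the whole path, C9-B5 stands at 50% of its change in bond order. C1-H5 stands at 12% of its change in bond order. B5-H5 stands at 20% of its change in bond order. The three forming and breaking bonds have made 28% of their change in bond order on average. C9-C1 is drawn triple in partner A and double in the product. The calculation has a C9-C1 bond order of 2.29 at the transition state.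

Now the sequence I asked about. Along the path C1-H5 lags behind C9-B5. Any stop on the way? The path has a single stage. Where does the saddle point lie between the two ends? This is an early transition state.

Now I need energies. The setting, unless another is named: free energy (low modes after Grimme, 1 M), ωB97M-V/def2-TZVP//B3LYP-D3(BJ)/def2-SVP, the gas phase, with a barrier measured from the complex of the two partners. Which pairing of frontier orbitals lies closer? The gap from the HOMO of partner A to the LUMO of partner B at B3LYP-D3(BJ)/def2-SVP, 6.9 eV, is larger than the gap from the HOMO of partner B to the LUMO of partner A at B3LYP-D3(BJ)/def2-SVP, 5.8 eV. What does it cost to bend each partner into shape? The electronic distortion energy of partner B at B3LYP-D3(BJ)/def2-SVP in the gas phase, 19.6 kcal/mol, is larger than that of partner A, 7.4 kcal/mol. What comes back once the bent partners meet? I find an electronic interaction energy of -26.5 kcal/mol between the two distorted partners at the transition state at B3LYP-D3(BJ)/def2-SVP in the gas phase.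

How high is the climb? The step needs a barrier of 9.2 kcal/mol at ωB97M-V/def2-TZVP//B3LYP-D3(BJ)/def2-SVP in the gas phase, in free energy (low modes after Grimme, 1 M), above the complex of the two partners. Where does it end? The path closes with a -41.9 kcal/mol reaction energy at ωB97M-V/def2-TZVP//B3LYP-D3(BJ)/def2-SVP in the gas phase, in free energy (low modes after Grimme, 1 M), between the minima at the two ends of the path.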